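The forecaster could see two drawn molecules, the product, and the list of bonds that change. It could see the method by name. It could see no energy, no length, no bond order and no charge from the calculation.

What do the drawings show? To name the two molecules, partner A is `C=[C:9]=[CH:5][CH2:3]C`, which bears H3, C3, C5 and C9, and partner B is `[NH:8]=[C:2](O)O`, which bears C2 and N8. In partner A three carbons are joined by two cumulated double bonds, C9 is the middle one, C5 is its neighbour, and C3 is the saturated carbon next to C5 that carries H3. In partner B the carbon C2 bears two hydroxyl groups and is doubly bonded to N8. The product is `C=[C:9](/[CH:5]=[CH:3]\C)[C:2]([NH2:8])(O)O`. On the way there C2-C9 forms and N8-H3 forms, while C3-H3 breaks. C9-C5 drops to a single bond, C5-C3 rises to a double bond, and C2-N8 drops to a single bond. The reacting atoms H3, C3, C5, C9, C2 and N8 close a ring of six atoms at the transition state.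

How high would the barrier be? The forecaster reasoned that the two hydroxyl groups on C2 push electron density into the carbon-nitrogen double bond, and it reasoned that this makes a poor partner for the addition. It thought the allene unactivated as well. The forecaster argued that the gain from the two new bonds would arrive only after the bond to hydrogen and part of the cumulated system are already weakened. Its number for the barrier, counted from the reactant complex, was expected to follow from these points.

Where would the hydrogen stand? The forecaster assumed that the transfer in such a ring should be close to its midpoint. It pictured the lone pair on nitrogen aimed at the hydrogen, and it expected nitrogen to be a willing acceptor. The forecaster concluded that the hydrogen would still be closer to C3 than to N8.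

What would the transition state look like as a whole? The forecaster judged that the bond changes would be balanced between the two ends of the path, and it guessed a central transition state.

Now the calculation, beginning with the hydrogen. The breaking bond starts as C3-H3 measuring 1.11 Å at the reactant end of the path, and the optimised saddle point has C3-H3 measuring 1.48 Å at the transition state. The forecast of 1.32 Å for C3-H3 came out 0.16 Å too short.

The other side of the hydrogen is the bond to nitrogen. The saddle point shows N8-H3 measuring 1.23 Å, and the path ends with N8-H3 measuring 1.02 Å at the product end of the path. For this distance, the blind forecast of 1.38 Å for N8-H3 at the transition state came out 0.15 Å too long, which counts as a hit. But the guess that the hydrogen would still be closer to C3 than to N8 did not hold.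

What of the carbon-carbon contact? In the same structure one finds C2-C9 measuring 2.37 Å, against C2-C9 measuring 1.54 Å at the product end of the path.

How far have the bonds come? A word on the quantities is needed here: the charges are IAO charges and the bond orders are of Wiberg's kind, in the IAO basis, at B3LYP-D3(BJ)/def2-SVP. By that count C3-H3 has made 64% of its change in bond order at the transition state, and N8-H3 has made 59% of its change in bond order. For the third bond, C2-C9 has made 27% of its change in bond order. The mean is also available: on average the three forming and breaking bonds stand at 50% of their change in bond order. As to where the saddle point lies on the path, the blind forecast that the transition state would be central holds: this is a central transition state.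

What does it cost each molecule to reach this shape? The convention comes in at this point: the level is ωB97M-V/def2-TZVP//B3LYP-D3(BJ)/def2-SVP in the gas phase and the energies are given in electronic energy, unless something else is named; a barrier is counted from the complex of the two partners. Splitting the energy at the saddle point between the molecules, the electronic distortion energy of partner A at B3LYP-D3(BJ)/def2-SVP in the gas phase, 48.1 kcal/mol, is larger than that of partner B, 13.8 kcal/mol. Set against these costs is an electronic interaction energy of -25.2 kcal/mol between the two distorted partners at the transition state at B3LYP-D3(BJ)/def2-SVP in the gas phase.

How does the step end? The computed path closes with a reaction energy in electronic energy between the minima at the two ends of the path at ωB97M-V/def2-TZVP//B3LYP-D3(BJ)/def2-SVP in the gas phase that comes to -13.8 kcal/mol.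

How high is the climb? From the separated molecules the calculation finds a 36.6 kcal/mol barrier in electronic energy above the separated molecules at B3LYP-D3(BJ)/def2-SVP in the gas phase. From the complex it comes out as a 52.9 kcal/mol barrier in electronic energy above the complex of the two partners at ωB97M-V/def2-TZVP//B3LYP-D3(BJ)/def2-SVP in the gas phase. The blind forecast of 34.0 kcal/mol for the barrier in electronic energy above the complex of the two partners at ωB97M-V/def2-TZVP//B3LYP-D3(BJ)/def2-SVP in the gas phase came out 18.9 kcal/mol too low.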